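Of the two carbon-carbon bonds that have to form here, which is the shorter at the transition state? Let us put the step on the board: `c1(c(Cl)c(/[CH:7]=[CH:6]/C(NCc2ccc(cc2)F)=O)ccc1)Cl.[CH:3]1C[CH:9]=[CH:2][CH:1]=1>>c1(CNC([C@@H:6]2[C@H:3]3[CH:1]=[CH:2][C@@H:9]([C@H:7]2c2cccc(c2Cl)Cl)C3)=O)ccc(F)cc1`. Read left to right, the step is a Diels-Alder reaction.

We read the drawing slowly. The new bonds are C7-C9 and C6-C3. C6-C7 drops to a single bond, C9-C2 and C1-C3 each drop to a single bond, and C2-C1 rises to a double bond. In the product a new six-membered ring stands, bridged by the methylene carbon of the cyclopentadiene.

Now the neighbours of the reacting atoms. The two alkene carbons carry unlike groups: C6 bears the amide carbonyl, whose nitrogen holds a fluorobenzyl group, and C7 bears a dichlorophenyl ring. C9 and C3 each sit next to that same methylene carbon. Does the difference between C6 and C7 show up in the two new bonds? And which partner gives electrons to which? The source of the energies and structures is a neural network potential named OrbMol v2. The potential approximates ωB97M-V/def2-TZVPD. Energies and geometries both include a correction from a small network taught on similar steps at the potential's target DFT level.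

We turn to the transition state. C6-C3 at the saddle, 2.14 Å, is shorter than C7-C9, 2.26 Å. Beside that picture we set the product, with a C7-C9 distance of 1.57 Å at the path's product end and a C6-C3 distance of 1.55 Å at the product end.

Charges and Wiberg bond orders come from GFN2-xTB. How far have the new bonds come at the saddle point? There we find a bond order of 0.29 for C7-C9 in the transition state and a bond order of 0.35 for C6-C3. What about the bonds of the reactants? The alkene bond shows a bond order of 1.44 for C6-C7 at the saddle. Around the ring of the cyclopentadiene we read a bond order of 1.47 for C9-C2, a bond order of 1.41 for C2-C1 and a bond order of 1.44 for C1-C3.

Which partner gives electrons, then? The cyclopentadiene has given up electron density at the transition state, and the substrate has taken up electron density at the transition state.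

That leaves the energy: how high is this step, and where does it finish? Values are gas-phase electronic energy, counted from the partners' complex. For this step the calculation yields a barrier of 20.4 kcal/mol. For the step as a whole we write down a -23.6 kcal/mol reaction energy, between the minima at either end. The start is one located arrangement of the partners, in one conformer, which need not be the lowest. The carbonyl group on the alkene lies away from the diene (exo), and the other approach is not told here.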